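Which bonds have to be made and broken in `CC(=O)Oc1cccc([C:9]#[N+:7][S-:3])c1.CO[CH:2]=[CH2:5]>>CO[C@@H:2]1[C:9](c2cccc(OC(C)=O)c2)=[N:7][S:3][CH2:5]1`, and how high is the barrier of that step?

Two bonds have to be made, C9-C2 and S3-C5, while C9-N7 drops to a double bond and C2-C5 drops to a single bond; those two atom pairs stay joined.

As drawn, from left to right, this step is a 1,3-dipolar cycloaddition of a nitrile sulfide to an alkene.

Take the partners in turn. The nitrile sulfide `CC(=O)Oc1cccc([C:9]#[N+:7][S-:3])c1` is built around a chain of three atoms: C9 carries a triple bond to N7, and N7 carries a single bond to S3. As drawn, N7 bears a formal positive charge and S3 a formal negative charge, and the molecule as a whole is neutral. C9 has one further substituent, a benzene ring, and that ring carries an acetate ester group, joined through its oxygen, meta to C9. Neither the benzene ring nor the ester group holds a bond on the list of changes.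

The alkene `[CH2:5]=[CH:2]OC` is methyl vinyl ether. Its double bond joins C2 and C5. C2 bears one hydrogen and the methoxy group, attached through that group's oxygen, and C5 is a methylene end with two hydrogens and no other substituent.

The two ends of the chain pair with the two ends of the alkene: C9 bonds to C2, the carbon with the methoxy group, and S3 bonds to C5, the methylene end. The drawn step joins two molecules into one, and every atom of both is kept.

The product `CO[C@H:2]1[CH2:5][S:3][N:7]=[C:9]1c1cccc(OC(C)=O)c1` has a new ring of five atoms: one sulfur, one nitrogen and three carbons. The formal charges are gone, N7 now stands between a double bond to C9 and a single bond to S3, and C2 is a stereocentre, drawn with one configuration.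

Both barriers count from the separated molecules, at B3LYP-D3(BJ)/def2-SVP, with geometries and harmonic frequencies of that level, as ideal gases at 298.15 K and 1 atm each; in this class two molecules meet at the saddle point. From electronic to Gibbs free energy a barrier adds three changes: zero-point energy, thermal enthalpy, and entropy times minus the temperature. 7.4 kcal/mol in electronic energy, 21.8 kcal/mol in free energy: a correction of +14.4 kcal/mol. Two molecules become one unit at the saddle point, so free motion turns into vibration: the entropy term alone comes to +14.1 kcal/mol. Over 491 counted reactions of the class: a median of +13.3 kcal/mol, +12.2 kcal/mol to +14.8 kcal/mol for four in five; here it lies inside that range. For a further reaction of the class: its electronic barrier plus 13.3 kcal/mol, margin 1.5 kcal/mol: enough in at least four of five counted reactions. Here: 20.7 kcal/mol by the sum, 21.8 kcal/mol by the calculation: 1.1 kcal/mol apart, inside the margin.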